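`C[C:6](=O)[C@:8]1(C2CC2)[CH:9]=[CH:2][CH:5]=[CH:4]1`

An acetyl group and a cyclopropyl group share one ring carbon, C8, in the reaction as drawn: `C[C:6](=O)[C@:8]1(C2CC2)[CH:9]=[CH:2][CH:5]=[CH:4]1>>C[C:6](=O)[C@H:9]1[C:8](C2CC2)=[CH:4][CH:5]=[CH:2]1`. As drawn, from left to right, this step is a [1,5]-sigmatropic shift of an acyl group around a cyclopentadiene ring. The reactant has a ring of five carbons, in the order C8, C9, C2, C5, C4. C8 is the one saturated carbon of this ring. It bears no hydrogen, and its four bonds run to C9, to C4, to the carbonyl carbon C6 and to the cyclopropyl group. Its neighbour C9 bears a hydrogen and is joined to C2 by a double bond. Its other neighbour C4 also bears a hydrogen and is joined to C5 by a double bond. C2 and C5 each bear one hydrogen and are linked by a single bond, which completes a diene running from C9 to C4. C6 carries the carbonyl oxygen and a methyl group, and both stay on it, as drawn. One bond breaks and one forms, both at C6: C6-C8 breaks, and C6-C9 forms. Four ring bonds change their order as drawn. C8-C4 rises to a double bond, and C2-C5 rises to a double bond. C9-C2 drops to a single bond, and C5-C4 drops to a single bond. The product has a new saturated ring carbon, C9, which bears the acetyl group and keeps its hydrogen, and a new diene running from C8 to C2, with the cyclopropyl group now on C8, a carbon of a double bond. On geometries from B3LYP-D3(BJ)/def2-SVP throughout: electronic energies in the gas phase, with barriers from the reactant at its lowest located minimum. 0.0 kcal/mol: by so much this step's barrier moves from B3LYP-D3(BJ)/def2-SVP, 18.4 kcal/mol, to B3LYP-D3(BJ)/def2-TZVP, 18.4 kcal/mol. The 136 steps of its class computed alike show +0.3 kcal/mol in the median for that change, eight of ten between -0.4 kcal/mol and +0.8 kcal/mol: this step lies inside that span. A small median move, +0.3 kcal/mol: what counts on a next step of this class computed alike is the allowance, 0.7 kcal/mol around the barrier at B3LYP-D3(BJ)/def2-SVP with the median added: it held in eight of ten or more of these steps. On this step itself 18.4 kcal/mol with the median added gives 18.7 kcal/mol, 0.3 kcal/mol from the 18.4 kcal/mol at B3LYP-D3(BJ)/def2-TZVP: within that allowance; with nothing added the two barriers lie 0.0 kcal/mol apart; this step is one of the 136 steps counted.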